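Let us start with what stands on the board. On the left we draw the dipole `[CH2:3]=[NH+:5][CH2-:7]`. Its middle atom, N5, bears one hydrogen and the formal positive charge. Its two ends, C3 and C7, are methylene carbons with no substituent on them, and C7 bears the formal negative charge. Beside it we draw the alkene `CCC[C:6](C)=[CH2:9]`. Its end C9 is a bare methylene carbon, whereas C6 carries a methyl group and a propyl group.

Which bonds have to change? We write out the whole reaction with its labels, `[CH2:3]=[NH+:5][CH2-:7].CCC[C:6](C)=[CH2:9]>>CCC[C@@:6]1(C)[CH2:7][NH:5][CH2:3][CH2:9]1`. Two bonds form, C3-C9 and C7-C6. C9-C6 drops to a single bond, and C3-N5 drops to a single bond. The new bonds close a five-membered ring of C6, C7, N5, C3 and C9. In that ring N5 is a neutral nitrogen that keeps its hydrogen, and C6 is a quaternary carbon bearing the methyl and propyl groups.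

Where, then, is the fork? Both paths make the same two bonds, and we tell them apart by name. The exo path leads to `CCC[C@:6]1(C)[CH2:9][CH2:3][NH:5][CH2:7]1`, and the endo path leads to `CCC[C@@:6]1(C)[CH2:9][CH2:3][NH:5][CH2:7]1`. Drawn side by side, these two products are mirror images, but the sense drawn at C6 is arbitrary, since each path gives both enantiomers. At each transition state the reacting atoms form a ring of five atoms.

What would one expect from these structures alone? The forecaster reasoned that a dipole with bare carbon ends and only a hydrogen on nitrogen would offer nothing to single out one approach of the alkene. It reasoned that the two approaches would differ only in which alkyl group on C6 lay on the inner side. The forecaster expected that the propyl chain could rotate away from the dipole. It judged that either group on the inner side would carry a similar penalty. The forecaster judged that the two barriers would be effectively the same.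

The level is ωB97M-V/def2-TZVP//B3LYP-D3(BJ)/def2-SVP in the gas phase, the energies are given in electronic energy and a barrier is counted from the separated molecules, unless something else is named. On the height of the two barriers, the blind forecast that the two barriers would come out about the same holds: the barrier in electronic energy above the separated molecules at ωB97M-V/def2-TZVP//B3LYP-D3(BJ)/def2-SVP in the gas phase on the exo path, 3.1 kcal/mol, and that on the endo path, 3.1 kcal/mol, are about the same.

Before we ask how far the bonds have come, one convention goes on the board: charges are IAO charges and bond orders are Wiberg bond orders in the IAO basis, at B3LYP-D3(BJ)/def2-SVP. We take the exo path and ask how the two new bonds share the work on the way to the saddle point. C3-C9 and C7-C6 are about equally far along at the exo transition state. The endo path poses the same question, and we write its answer beside the first. C3-C9 and C7-C6 are about equally far along at the endo transition state. Where do these saddle points stand on their paths? The transition state is early in both paths.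

Now we set the two barriers next to each other, from their common zero. The barrier in electronic energy above the separated molecules at ωB97M-V/def2-TZVP//B3LYP-D3(BJ)/def2-SVP in the gas phase of the endo path and that of the exo path lie 0.0 kcal/mol apart, which counts as about the same. That leaves us one line to write under the pair: the exo path and the endo path lie too close to name a winner.

What about the structures at the two saddle points, atom by atom? The two paths are about the same in the mean share of their change in bond order that the two forming bonds have made, the charge on C3, the charge on C7, the charge on C9, the charge on C6 and the synchronicity, all at the transition state.

Turning to the products of the two paths, the reaction energy in electronic energy between the separate, relaxed molecules of the two sides at ωB97M-V/def2-TZVP//B3LYP-D3(BJ)/def2-SVP in the gas phase on the exo path, -70.6 kcal/mol, and that on the endo path, -70.5 kcal/mol, are about the same. The small gap between these enantiomers can only come from the conformers computed.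

For a last line on the board, the barrier in electronic energy above the separated molecules at B3LYP-D3(BJ)/def2-SVP in the gas phase on the exo path, 0.8 kcal/mol, and that on the endo path, 0.8 kcal/mol, are about the same.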